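What exactly changes in this ring when it gives off carbon dioxide?

Start with the groups on the reacting atoms in `C[n:1]1[n:2][c:8](-c2cccc(F)c2)[o:3][c:6]1=O>>C[N-:1][N+:2]#[C:8]c1cccc(F)c1.O=[C:6]=[O:3]`: N1 carries a methyl group, C8 carries a phenyl ring bearing a fluorine atom, and C6 carries an exocyclic carbonyl oxygen.

As drawn, from left to right, this step is a loss of carbon dioxide from a 1,3,4-oxadiazol-2(3H)-one to a nitrile imine.

The reactant `C[n:1]1[n:2][c:8](-c2cccc(F)c2)[o:3][c:6]1=O` is a five-membered ring, with N1 bonded to N2, N2 to C8, C8 to O3, O3 to C6, and C6 back to N1. Two of these ring bonds break: C8-O3 and N1-C6. The ring comes apart into two fragments. C6 and O3, with the carbonyl oxygen, make up `O=[C:6]=[O:3]`. C6-O3 rises to a double bond. The other fragment is `C[N-:1][N+:2]#[C:8]c1cccc(F)c1`, an open chain running from the methyl group through N1 and N2 to C8 and its aryl ring. C8-N2 is drawn double in the ring and triple in the open chain. The reactant is drawn with no formal charges. In the open chain, N2 carries a formal positive charge and N1 a formal negative charge.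

All barriers rest on electronic energies from B3LYP-D3(BJ)/def2-SVP; a solvent model enters by single points alone, on the geometries optimised in the gas phase; each barrier stands above the reactant at its lowest located minimum. In the gas phase this step's barrier is 55.3 kcal/mol; in a conductor-like polarizable continuum model of acetonitrile it is 52.0 kcal/mol; that makes a shift of -3.3 kcal/mol. With 111 steps of this class counted, the shift of the barrier has -4.0 kcal/mol as its median and -5.4 kcal/mol to -2.7 kcal/mol as the span of eight in ten; this step is one of the counted; it lies within that span. Turning to a further step of this class, the class's rule gives that step's barrier in the conductor-like model of acetonitrile as the one in the gas phase less 4.0 kcal/mol, in most cases within 1.4 kcal/mol (so far does the span reach from its median); the margin tells how well the one medium's barrier can stand in for the other's, nothing on the continuum model's accuracy. Carried out on this step, the rule gives 55.3 kcal/mol less 4.0 kcal/mol, that is 51.3 kcal/mol; the barrier computed in the conductor-like model of acetonitrile is 52.0 kcal/mol, and that leaves 0.7 kcal/mol, inside the margin; with nothing taken off the gap would be 3.3 kcal/mol.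

How often such an estimate holds was counted on some computed cases of the class; for further cases it may hold less often.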